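Two new bonds have to be made in `C/[N+:7]([O-:4])=[CH:5]/c1cccc(C#N)c1.FC[C:6]#[CH:3]>>C[N:7]1[O:4][CH:3]=[C:6](CF)[C@@H:5]1c1cccc(C#N)c1`: C5-C6 and O4-C3. Neither pair of atoms is joined on the left-hand side. The drawing shows no atom pair coming apart. C5-N7 drops to a single bond, and C6-C3, drawn triple in the starting alkyne, stands as a double bond in the ring on the right.

On the left, N7 bears the formal positive charge and carries a methyl group and O4, which bears the formal negative charge. C5 carries one hydrogen and an aryl ring with a cyano group in the meta position. In the other partner, C3 is the terminal alkyne carbon, and C6 carries the fluoromethyl group. The new connections join O4 to the terminal carbon C3 and C5 to the substituted carbon C6. The product is a five-membered ring of one nitrogen, one oxygen and three carbons. In that ring, C6 with its fluoromethyl group is bonded to C5 with its aryl ring.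

As drawn, from left to right, this step is a 1,3-dipolar cycloaddition of a nitrone to an alkyne.

For what follows, here the level is B3LYP-D3(BJ)/def2-SVP in the gas phase, energies are told in electronic energy and a barrier is measured from the complex of the two partners, save where something else is named; by bond order is meant the Wiberg bond order in the IAO basis.

Where does the transition state lie? The transition state comes at 42% of the stretch of the path in which the bonds change. The atoms to read there are C5 and C6, then O4 and C3. Once 42% of the stretch of the path in which the bonds change lies behind, the electronic energy at B3LYP-D3(BJ)/def2-SVP in the gas phase has come to 16.4 kcal/mol above the complex of the two partners; C5-C6 measures 2.23 Å (bond order 0.30), O4-C3 measures 2.00 Å (0.38). The calculation finds a 16.4 kcal/mol barrier in electronic energy above the complex of the two partners at B3LYP-D3(BJ)/def2-SVP in the gas phase. Beside it stands an 18.8 kcal/mol barrier in electronic energy above the complex of the two partners at ωB97M-V/def2-TZVP//B3LYP-D3(BJ)/def2-SVP in the gas phase.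

How far along are the forming bonds at the transition state? At the transition state the two forming bonds stand, on average, at 32% of their change in bond order; under 40% counts as early and over 60% as late, so it is early; the per cent of the stretch measures something else, the place on the way. And which of the two new bonds has come further there? At the transition state, O4-C3 and C5-C6 are about equally far along.

Do C5-C6 and O4-C3 change together or one after the other? Along the path O4-C3 and C5-C6 change together. The path has a single stage. How do C5-C6 and O4-C3 stand against the stretch of the path? C5-C6 has made half of its change by 55% of the stretch of the path in which the bonds change, and O4-C3 has made half of its change by 54% of that stretch.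

Attention turns to C5-C6 and O4-C3 once again. Once 73% of the stretch of the path in which the bonds change lies behind, the electronic energy at B3LYP-D3(BJ)/def2-SVP in the gas phase has come to 2.4 kcal/mol below the complex of the two partners; C5-C6 measures 1.85 Å (bond order 0.73), O4-C3 measures 1.66 Å (0.80).

In the calculation, the point at 73% of that stretch is not the path's end: its energy stands 36.2 kcal/mol above the minimum at the product end of the path. The step comes out with a -38.6 kcal/mol reaction energy in electronic energy between the minima at the two ends of the path at B3LYP-D3(BJ)/def2-SVP in the gas phase.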